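Can you walk me through this step from its structures, and tell me what margin to keep on a further step of its kind?

Gladly; start with the groups on the reacting atoms, which you can read straight off the reaction as drawn: `O=S(=O)(c1ccccc1)[N:7]=[N+:6]=[N-:8].C/[CH:9]=[CH:2]\CC#N>>C[C@H:9]1[N:7](S(=O)(=O)c2ccccc2)[N:6]=[N:8][C@H:2]1CC#N`.

As drawn, from left to right, this step is a 1,3-dipolar cycloaddition of an azide to an alkene.

Take the left side one molecule at a time. The azide, `[N-:8]=[N+:6]=[N:7]S(=O)(=O)c1ccccc1`, is a chain of three nitrogens, N7, N6 and N8. A phenylsulfonyl group sits on N7, the formal positive charge on the central N6, and the formal negative charge on the terminal N8. The alkene, `C/[CH:9]=[CH:2]\CC#N`, has its double bond between C9 and C2. C9 carries a methyl group and one hydrogen. C2 carries one hydrogen and a methylene group, and that methylene bears the cyano group. The methyl group and the methylene group are drawn cis across the double bond.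

On the right stands one molecule, `C[C@@H:9]1[C@H:2](CC#N)[N:8]=[N:6][N:7]1S(=O)(=O)c1ccccc1`. Its new ring has five atoms, three nitrogens and two carbons. Now look at the bonds. N7-C9 forms, joining the nitrogen that bears the sulfonyl group to the carbon that bears the methyl group. N8-C2 forms, joining the terminal nitrogen to the carbon that bears the methylene group. C9-C2 drops to a single bond, and N7-N6 drops to a single bond. The formal charges on N6 and N8 are gone, and C9 and C2 are drawn as stereocentres.

All energies are electronic energies in the gas phase; each reaction energy is taken between the separate, relaxed molecules of the two sides; both levels are run on one set of geometries, from B3LYP-D3(BJ)/def2-SVP.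

The reaction energy of this step is -28.0 kcal/mol at M06-2X/def2-TZVP, -31.2 kcal/mol at ωB97M-V/def2-TZVP, a shift of -3.2 kcal/mol.

For this class (636 counted steps), the median shift is -3.4 kcal/mol, with eight of ten between -4.0 kcal/mol and -2.8 kcal/mol; this step is among those counted and lies inside that span.

For a further step in this class, the estimate of the reaction energy at ωB97M-V/def2-TZVP is the value at M06-2X/def2-TZVP less 3.4 kcal/mol, usually to within 0.6 kcal/mol (how far the span above reaches from its median); such a margin covers the move from one level to the other and says nothing of the error left at the second.

Worked on this step, -28.0 kcal/mol less 3.4 kcal/mol makes -31.4 kcal/mol; at ωB97M-V/def2-TZVP the calculation gives -31.2 kcal/mol, 0.2 kcal/mol away, inside the margin.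

How often such an estimate holds was counted on some computed cases of the class; for further cases it may hold less often.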